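`CC(=O)[C@:7]1([Se@@:2](C)=[O:5])CCCC[CH2:8]1`

In the reactant, C7 of the six-membered ring carries an acetyl group and Se2, and Se2 in turn bears a methyl group and O5. The neighbouring ring carbon C8 is a methylene that holds H8. The step as drawn is `CC(=O)[C@:7]1([Se@@:2](C)=[O:5])CCCC[CH2:8]1>>CC(=O)[C:7]1=[CH:8]CCCC1.C[Se:2][OH:5]`.

As drawn, from left to right, this step is a selenoxide syn elimination.

H8-O5 forms, H8-C8 and C7-Se2 break, C8-C7 rises to a double bond and Se2-O5 drops to a single bond. At the transition state the reacting atoms form a ring of five atoms.

The forecaster reasoned that the carbon-selenium bond at the quaternary C7 should be weak. The forecaster thought that the acetyl group should stabilise both the transition state and the conjugated product alkene. It reasoned that the barrier should therefore lie below that of a simple alkyl selenoxide. The forecaster argued that the new oxygen-hydrogen bond and the conjugated double bond should outweigh the carbon-hydrogen and carbon-selenium bonds broken, so that the reaction should run clearly downhill.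

For the numbers, unless something else is named, an energy here is an electronic energy at ωB97M-V/def2-TZVP on geometries from B3LYP-D3(BJ)/def2-SVP in the gas phase, and a barrier is counted from the reactant at its lowest located minimum. The calculation gives a barrier of 28.4 kcal/mol in electronic energy above the reactant at its lowest located minimum at ωB97M-V/def2-TZVP//B3LYP-D3(BJ)/def2-SVP in the gas phase. As to the height of this saddle point, the blind forecast of 17.0 kcal/mol for the barrier in electronic energy above the reactant at its lowest located minimum at ωB97M-V/def2-TZVP//B3LYP-D3(BJ)/def2-SVP in the gas phase lies 11.4 kcal/mol under the calculated value.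

The zero-point correction leads to a barrier of 25.3 kcal/mol in electronic energy with zero-point energy above the reactant at its lowest located minimum at ωB97M-V/def2-TZVP//B3LYP-D3(BJ)/def2-SVP in the gas phase. Enthalpy comes next, with a barrier of 25.2 kcal/mol in enthalpy above the reactant at its lowest located minimum at ωB97M-V/def2-TZVP//B3LYP-D3(BJ)/def2-SVP in the gas phase. The harmonic free energy brings a barrier of 26.0 kcal/mol in free energy (harmonic, 1 atm) above the reactant at its lowest located minimum at ωB97M-V/def2-TZVP//B3LYP-D3(BJ)/def2-SVP in the gas phase. A change of standard state brings a barrier of 26.0 kcal/mol in free energy (harmonic, 1 M) above the reactant at its lowest located minimum at ωB97M-V/def2-TZVP//B3LYP-D3(BJ)/def2-SVP in the gas phase.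

The treatment of low modes after Grimme gives each vibration an entropy between that of a harmonic oscillator and that of a free rotor, the closer to the rotor the softer the vibration, while zero-point energy and enthalpy stay harmonic. With this treatment the saddle point stands at a barrier of 25.5 kcal/mol in free energy (low modes after Grimme, 1 atm) above the reactant at its lowest located minimum at ωB97M-V/def2-TZVP//B3LYP-D3(BJ)/def2-SVP in the gas phase. The other standard state goes with a barrier of 25.5 kcal/mol in free energy (low modes after Grimme, 1 M) above the reactant at its lowest located minimum at ωB97M-V/def2-TZVP//B3LYP-D3(BJ)/def2-SVP in the gas phase.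

The same structures can be taken to other levels of theory, and on the geometries optimised at B3LYP-D3(BJ)/def2-SVP, the saddle point's and those of the minima on both sides, the barrier in electronic energy above the reactant at its lowest located minimum in the gas phase comes to 17.7 kcal/mol at B3LYP-D3(BJ)/def2-SVP, 19.7 kcal/mol at B3LYP/6-31G(d), 20.5 kcal/mol at PBE0-D3(BJ)/def2-SVP, 25.1 kcal/mol at ωB97X-D/def2-SVP and 28.4 kcal/mol at ωB97M-V/def2-TZVP. Set against the level of the geometries, in electronic energy in the gas phase, the change from B3LYP-D3(BJ)/def2-SVP to B3LYP/6-31G(d)//B3LYP-D3(BJ)/def2-SVP raises the barrier, counted from the reactant at its lowest located minimum, by 2.0 kcal/mol. The next functional tells a parallel story: in electronic energy in the gas phase, the change from B3LYP-D3(BJ)/def2-SVP to PBE0-D3(BJ)/def2-SVP//B3LYP-D3(BJ)/def2-SVP raises the barrier, counted from the reactant at its lowest located minimum, by 2.8 kcal/mol. For the last of these comparisons, in electronic energy in the gas phase, the change from B3LYP-D3(BJ)/def2-SVP to ωB97X-D/def2-SVP//B3LYP-D3(BJ)/def2-SVP raises the barrier, counted from the reactant at its lowest located minimum, by 7.4 kcal/mol.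

Continuum solvent enters at the end, with acetonitrile as the first medium. Going from the gas phase to a conductor-like polarizable continuum model of acetonitrile at B3LYP-D3(BJ)/def2-SVP, in electronic energy, raises the barrier, counted from the reactant at its lowest located minimum, by 1.4 kcal/mol. The second model of this medium is treated alike, and going from the gas phase to the SMD (solvation model based on density) continuum model of acetonitrile at B3LYP-D3(BJ)/def2-SVP, in electronic energy, raises the barrier, counted from the reactant at its lowest located minimum, by 1.4 kcal/mol. Toluene is the other medium. Going from the gas phase to a conductor-like polarizable continuum model of toluene at B3LYP-D3(BJ)/def2-SVP, in electronic energy, moves the barrier, counted from the reactant at its lowest located minimum, by 0.9 kcal/mol, which counts as about the same. Going from the gas phase to the SMD (solvation model based on density) continuum model of toluene at B3LYP-D3(BJ)/def2-SVP, in electronic energy, moves the barrier, counted from the reactant at its lowest located minimum, by 0.6 kcal/mol, which counts as about the same.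

Where the step leads remains. The step has a 1.0 kcal/mol reaction energy in electronic energy between the separate, relaxed molecules of the two sides at ωB97M-V/def2-TZVP//B3LYP-D3(BJ)/def2-SVP in the gas phase. The blind forecast of -12.0 kcal/mol for the reaction energy in electronic energy between the separate, relaxed molecules of the two sides at ωB97M-V/def2-TZVP//B3LYP-D3(BJ)/def2-SVP in the gas phase lies 13.0 kcal/mol under the calculated value. The path has a -10.0 kcal/mol reaction energy in electronic energy between the minima at the two ends of the path at ωB97M-V/def2-TZVP//B3LYP-D3(BJ)/def2-SVP in the gas phase. It also has a -12.4 kcal/mol reaction energy in electronic energy between the minima at the two ends of the path at B3LYP-D3(BJ)/def2-SVP in the gas phase.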